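`[CH:7]#[N+:2][NH-:6].CC/[CH:8]=[CH:9]\C`

Two bonds have to be made, C7-C9 and N6-C8; none is drawn as broken. The partners are `[CH:7]#[N+:2][NH-:6]`, a chain of three heavy atoms with C7 at one end and N6 at the other, and the alkene `CC/[CH:8]=[CH:9]\C`, whose C8 bears an ethyl group and whose C9 bears a methyl group. The product `CC[C@H:8]1[NH:6][N:2]=[CH:7][C@H:9]1C` is a five-membered ring in which N2 remains between N6 and C7. Within the chain, the triple bond C7-N2 drops to a double bond. In the alkene, C9-C8 drops to a single bond. The bond between N2 and N6 is drawn single on both sides of the equation and receives no further comment from the drawing. At the transition state the reacting atoms form a ring of five atoms: C7, N2, N6, C8 and C9.

The drawing leaves several things open. How high is the barrier? Where on the path does the transition state lie? How long are the two new bonds at each end of the stretch in which the bonds change, and do the changes come in one stage or in several?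

A convention is needed for what comes next: the bond orders are of Wiberg's kind, in the IAO basis and the charges are IAO charges. For the energies, energies are given in electronic energy at B3LYP-D3(BJ)/def2-SVP in the gas phase, unless something else is named, and a barrier is counted from the complex of the two partners.

The path is entered from the reactant end, and the things to look at there are the two distances across the gap between the chain ends and the alkene carbons. In the calculation, 1% into the stretch of the path in which the bonds change, the electronic energy at B3LYP-D3(BJ)/def2-SVP in the gas phase stands at 6.9 kcal/mol above the complex of the two partners; C7-C9 is 2.66 Å long (bond order 0.06), N6-C8 is 2.71 Å long (0.05).

The next question is the height of the top of the profile. The computed path passes over an 11.2 kcal/mol barrier in electronic energy above the complex of the two partners at B3LYP-D3(BJ)/def2-SVP in the gas phase. A single-point energy on the same geometry yields a 13.3 kcal/mol barrier in electronic energy above the complex of the two partners at ωB97M-V/def2-TZVP//B3LYP-D3(BJ)/def2-SVP in the gas phase.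

As for the position of that top, the transition state lies at 30% of the stretch of the path in which the bonds change. Judged by how far the bond changes have come, the transition state is early.

How are the bond changes distributed along the path? Along the path the bonds change in one stage. Each new bond has its own midpoint: C7-C9 reaches half of its change at 45% of the stretch of the path in which the bonds change, and N6-C8 reaches half of its change at 54% of that stretch.

What remains is the product end. There the ring is closed, and the quantities to read are again the lengths and bond orders of the two new ring bonds, with the energy of the ring relative to the starting complex. At the close of the computed path, 100% into the stretch of the path in which the bonds change, the electronic energy at B3LYP-D3(BJ)/def2-SVP in the gas phase stands at 44.5 kcal/mol below the complex of the two partners; C7-C9 is 1.54 Å long (bond order 0.98), N6-C8 is 1.69 Å long (0.89).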